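`C/[CH:4]=[CH:1]/[N:9](C)[CH:6](C)[CH3:5]`

Notes to self on this step. N9 carries a methyl group, the alkene carbon C1 and the isopropyl carbon C6. C6 bears two methyl groups, one of them C5, and H5 is one of the hydrogens on C5. C1 is double-bonded to C4, and C4 bears a methyl group. The reaction as drawn: `C/[CH:4]=[CH:1]/[N:9](C)[CH:6](C)[CH3:5]>>C[CH:6]=[CH2:5].C[CH2:4]/[CH:1]=[N:9]/C`.

Reading the two sides against each other: C4-H5 forms, while C5-H5 and C6-N9 break. C6-C5 rises to a double bond, N9-C1 rises to a double bond, and C1-C4 drops to a single bond. C4, C1, N9, C6, C5 and H5 make up the ring of six atoms at the transition state.

The forecaster reasoned that the reactant would need no intermediate, so the path should run through one transition state in a single stage. It reasoned that the nitrogen lone pair would push density onto C4, and that C4 would then accept H5 readily. It expected the hydrogen transfer to lead, with C5-H5 stretched before C6-N9 had lengthened much. The forecaster argued that C6-N9 should weaken only once the lone pair was committed to the new N9-C1 double bond. The transition state should be central, with both old bonds partly broken and both new bonds partly made. The forecaster reasoned that no strong polarisation would lower the barrier, and it judged the step thermally demanding.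

Now along the path. What follows is electronic energy at B3LYP-D3(BJ)/def2-SVP in the gas phase wherever nothing else is named, with each barrier counted from the minimum at the reactant end of the path. By bond order is meant the Wiberg bond order in the IAO basis, by charge the IAO charge. Watch H5 with its two carbons C5 and C4, and C6-N9 beside them: at 4% of the stretch of the path in which the bonds change the electronic energy at B3LYP-D3(BJ)/def2-SVP in the gas phase is 20.3 kcal/mol above the minimum at the reactant end of the path, with C4-H5 at 2.01 Å (bond order 0.03), C5-H5 at 1.09 Å (0.92), C6-N9 at 1.70 Å (0.86).

How many stages does the path run in? The blind forecast that the path would run in one stage holds: the path runs in one stage.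

Where does the transition state lie? The transition state lies at 55% of the stretch of the path in which the bonds change. The climb to that saddle point comes out as a 47.9 kcal/mol barrier in electronic energy above the minimum at the reactant end of the path at B3LYP-D3(BJ)/def2-SVP in the gas phase. Next to it stands a 54.6 kcal/mol barrier in electronic energy above the minimum at the reactant end of the path at ωB97M-V/def2-TZVP//B3LYP-D3(BJ)/def2-SVP in the gas phase. On the height of the saddle point, the blind forecast of 38.0 kcal/mol for the barrier in electronic energy above the minimum at the reactant end of the path at B3LYP-D3(BJ)/def2-SVP in the gas phase lies 9.9 kcal/mol under the calculated value. The blind forecast that the transition state would be central holds: judged by how far the bond changes have come, the transition state is central.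

Do the bonds change together or one after the other? The forecast that C5-H5 would change before C6-N9 along the path has the numbers leaning against it: they put C6-N9 ahead, though not by enough on every measure for a firm call. For the three bonds one by one: C5-H5 is half changed at 56% of the stretch of the path in which the bonds change; C6-N9 is half changed at 46% of that stretch; C4-H5 is half changed at 57% of that stretch. At the transition state, C5-H5 is less advanced than C6-N9. At the transition state, C4-H5 is less advanced than C6-N9.

Back to C4-H5, C5-H5 and C6-N9: at 98% of the stretch of the path in which the bonds change the electronic energy at B3LYP-D3(BJ)/def2-SVP in the gas phase is 25.7 kcal/mol above the minimum at the reactant end of the path, with C4-H5 at 1.10 Å (bond order 0.87), C5-H5 at 1.92 Å (0.05), C6-N9 at 2.58 Å (0.04). The point at 98% of that stretch is not the path's end: its energy stands 14.0 kcal/mol above the minimum at the product end of the path. The calculation gives an 11.7 kcal/mol reaction energy in electronic energy between the minima at the two ends of the path at B3LYP-D3(BJ)/def2-SVP in the gas phase.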